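`C[C:3](C)([CH2:8]O)[CH2:9][CH:6]=O`

Four carbon atoms, C3, C8, C6 and C9, make up the ring of reacting atoms at the saddle point. The starting molecule is `C[C:3](C)([CH2:8]O)[CH2:9][CH:6]=O`. In it the quaternary carbon C3 carries two methyl groups, the hydroxymethyl carbon C8 and the methylene carbon C9, and C9 in turn holds the aldehyde carbon C6.

What has to happen to these four atoms? The whole step is `C[C:3](C)([CH2:8]O)[CH2:9][CH:6]=O>>C[C:3](C)=[CH2:9].O=[CH:6][CH2:8]O`. C3-C8 breaks and C9-C6 breaks, while C8-C6 forms. C3-C9, drawn single in the reactant, rises to a double bond. The aldehyde carbon is thereby handed over from C9 to C8, and the chain falls apart into two molecules.

Which molecules are these? C3 keeps its two methyl groups and C9, which gives the alkene `C=C(C)C`. C8 keeps its hydroxyl group and now holds the aldehyde group, which gives `O=CCO`.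

How high is the saddle point of such an exchange, and how does the number depend on the level at which it is evaluated? A convention has to be fixed for that: the level is B3LYP-D3(BJ)/def2-SVP in the gas phase and the energies are given in electronic energy, unless something else is named; a barrier is counted from the minimum at the reactant end of the path. The saddle point and the minima on both sides were optimised at that level, and each other level enters as a single point on those structures.

What does the geometry's own level say about the two ends of the path? The products' end is found with a reaction energy in electronic energy between the minima at the two ends of the path at B3LYP-D3(BJ)/def2-SVP in the gas phase that comes to 19.0 kcal/mol.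

What do the levels give for the barrier? With the saddle point and the minima on both sides kept as optimised at B3LYP-D3(BJ)/def2-SVP, the barrier in electronic energy above the minimum at the reactant end of the path in the gas phase comes to 75.5 kcal/mol at B3LYP-D3(BJ)/def2-SVP, 75.9 kcal/mol at B3LYP/def2-SVP and 80.0 kcal/mol at ωB97M-V/def2-TZVP.

The nearest relative by name is the level that leaves out the dispersion term. What does that term do to the barrier? Here at B3LYP-D3(BJ)/def2-SVP, in electronic energy, the D3(BJ) dispersion term moves the barrier, counted from the minimum at the reactant end of the path, by 0.4 kcal/mol, which counts as about the same. For the ends of the path, the single points yield a reaction energy in electronic energy between the minima at the two ends of the path at B3LYP/def2-SVP//B3LYP-D3(BJ)/def2-SVP in the gas phase that comes to 17.4 kcal/mol.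

The remaining level differs from the geometry's own in name throughout. What shift belongs to it? As computed, going from B3LYP-D3(BJ)/def2-SVP to ωB97M-V/def2-TZVP//B3LYP-D3(BJ)/def2-SVP, in electronic energy in the gas phase, raises the barrier, counted from the minimum at the reactant end of the path, by 4.4 kcal/mol. And the ends of the path? They are separated by a reaction energy in electronic energy between the minima at the two ends of the path at ωB97M-V/def2-TZVP//B3LYP-D3(BJ)/def2-SVP in the gas phase that comes to 18.8 kcal/mol.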